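Two bonds have to form and two have to break in `C[CH2:3][OH:4].CC(C)C[C:8](C(F)(F)F)=[O:9]>>C[CH:3]=[O:4].CC(C)C[C@@H:8](C(F)(F)F)[OH:9]`: H3-C8 and H4-O9 form, and H3-C3 and O4-H4 break. The atom H3 moves from C3 to C8, and the atom H4 moves from O4 to O9. C3-O4 rises to a double bond and C8-O9 drops to a single bond. The alcohol `CCO` becomes `CC=O`, and the carbonyl compound `CC(C)C[C:8](=[O:9])C(F)(F)F`, with its trifluoromethyl group on C8, becomes the alcohol `CC(C)C[C@H](O)C(F)(F)F`. As drawn, from left to right, this step is an uncatalysed transfer of two hydrogens from an alcohol to a carbonyl group. How high is the saddle point between these two ends? Does one number describe it, or does the figure depend on the kind of energy and on the point from which it is counted?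

Unless something else is named, an energy here is an electronic energy at ωB97M-V/def2-TZVP on geometries from B3LYP-D3(BJ)/def2-SVP in the gas phase and a barrier is counted from the separated molecules. The calculation assigns the saddle point a barrier of 26.5 kcal/mol at ωB97M-V/def2-TZVP//B3LYP-D3(BJ)/def2-SVP in the gas phase, in electronic energy, above the separated molecules. The kinds of energy now come one after another, starting from this bare electronic value. Zero-point energy enters the count with a barrier of 23.6 kcal/mol at ωB97M-V/def2-TZVP//B3LYP-D3(BJ)/def2-SVP in the gas phase, in electronic energy with zero-point energy, above the separated molecules. Enthalpy comes next, with a barrier of 22.8 kcal/mol at ωB97M-V/def2-TZVP//B3LYP-D3(BJ)/def2-SVP in the gas phase, in enthalpy, above the separated molecules. Free energy in the harmonic treatment gives a barrier of 36.5 kcal/mol at ωB97M-V/def2-TZVP//B3LYP-D3(BJ)/def2-SVP in the gas phase, in free energy (harmonic, 1 atm), above the separated molecules. The treatment of low modes after Grimme places the entropy of each vibration between that of a harmonic oscillator and that of a free rotor, the closer to the rotor the softer the vibration, and it keeps zero-point energy and enthalpy harmonic. This treatment leads to a barrier of 37.0 kcal/mol at ωB97M-V/def2-TZVP//B3LYP-D3(BJ)/def2-SVP in the gas phase, in free energy (low modes after Grimme, 1 atm), above the separated molecules. The standard state is the remaining item in the series. Going over to the other standard state gives a barrier of 35.1 kcal/mol at ωB97M-V/def2-TZVP//B3LYP-D3(BJ)/def2-SVP in the gas phase, in free energy (low modes after Grimme, 1 M), above the separated molecules, and its harmonic counterpart is a barrier of 34.6 kcal/mol at ωB97M-V/def2-TZVP//B3LYP-D3(BJ)/def2-SVP in the gas phase, in free energy (harmonic, 1 M), above the separated molecules.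

The count so far began at the separated molecules. From where else can it begin? The two molecules also form a complex, and this minimum offers a zero of its own. Counted from this complex, the saddle point shows a barrier of 29.8 kcal/mol at ωB97M-V/def2-TZVP//B3LYP-D3(BJ)/def2-SVP in the gas phase, in electronic energy, above the complex of the two partners. Enthalpy on this zero gives a barrier of 24.4 kcal/mol at ωB97M-V/def2-TZVP//B3LYP-D3(BJ)/def2-SVP in the gas phase, in enthalpy, above the complex of the two partners. The harmonic free energy on this zero gives a barrier of 29.5 kcal/mol at ωB97M-V/def2-TZVP//B3LYP-D3(BJ)/def2-SVP in the gas phase, in free energy (harmonic, 1 atm), above the complex of the two partners. With low modes after Grimme, the same zero gives a barrier of 27.8 kcal/mol at ωB97M-V/def2-TZVP//B3LYP-D3(BJ)/def2-SVP in the gas phase, in free energy (low modes after Grimme, 1 atm), above the complex of the two partners.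

Where does the step lead? The step has a reaction energy of -7.3 kcal/mol at ωB97M-V/def2-TZVP//B3LYP-D3(BJ)/def2-SVP in the gas phase, in electronic energy, between the minima at the two ends of the path. The path has a reaction energy of -8.2 kcal/mol at B3LYP-D3(BJ)/def2-SVP in the gas phase, in electronic energy, between the minima at the two ends of the path.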